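The hydrogen member: `CC(C)O[C:9](=[O:5])[CH:10]=[C:4]=[O:2].[CH2:6]=[O:7]>>CC(C)O[C:9]1=[CH:10][C:4](=[O:2])[O:7][CH2:6][O:5]1`. The trifluoromethyl member: `CC(C)O[C:9](=[O:5])[CH:10]=[C:4]=[O:2].FC(F)(F)[CH:6]=[O:7]>>CC(C)O[C:9]1=[CH:10][C:4](=[O:2])[O:7][C@@H:6](C(F)(F)F)[O:5]1`. The pair shown is made of two reactions of a single class: from left to right as drawn, a [4+2] cycloaddition of an alpha-oxoketene with a carbonyl compound to a 1,3-dioxin-4-one each time.

Single change first: where the hydrogen member has a hydrogen on C6, the trifluoromethyl member has a trifluoromethyl group. Left-hand side of each member: the alpha-oxoketene, an isopropyl ester whose C9 carries O5 and is joined through C10 to the ketene carbon C4, which carries O2. Beside it stands the carbonyl partner, with C6 double-bonded to O7: formaldehyde in the hydrogen member, trifluoroacetaldehyde in the trifluoromethyl member. Right-hand side of each member: one molecule, a six-membered ring. Its ring atoms, in turn, are C9, C10, C4, O7, C6 and O5, with the isopropoxy group on C9 and O2 as the carbonyl oxygen on C4.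

Same bond changes in both members. O5-C6 forms and C4-O7 forms. No pair of bonded atoms comes apart. O5-C9 drops to a single bond; C10-C4 drops to a single bond; C6-O7 drops to a single bond; C9-C10 rises to a double bond.

The trifluoromethyl group sits directly on C6, an atom whose bonds change, on each side: on the left C6 is the carbonyl carbon, on the right the ring carbon between O5 and O7. The three fluorines are on the group's own carbon, which is bonded to C6.

Gas phase and electronic energy are common to the four reaction energies; a difference of 1.0 kcal/mol or less is too close to call; above that, the lower reaction energy is the more negative or less positive one; right-hand side less left-hand side, taken between the separate, relaxed molecules of the two sides: that is either member's reaction energy; at neither level is a structure relaxed again: reactants and products stand as optimised at B3LYP-D3(BJ)/def2-SVP.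

At M06-2X/def2-TZVP the hydrogen member shows a reaction energy of -25.7 kcal/mol, the trifluoromethyl member one of -22.8 kcal/mol: a difference of 2.9 kcal/mol, and the hydrogen member lies lower.

At ωB97M-V/def2-TZVP, -23.1 kcal/mol is computed as the reaction energy of the hydrogen member, -20.5 kcal/mol as that of the trifluoromethyl member, so that the hydrogen member lies 2.6 kcal/mol lower.

The difference, the trifluoromethyl member's reaction energy less the hydrogen member's, is what a formal exchange would cost or give: the trifluoromethyl member's reaction forwards together with the hydrogen member's backwards.

On going from M06-2X/def2-TZVP to ωB97M-V/def2-TZVP the reaction energy of the hydrogen member shifts by +2.6 kcal/mol, the one of the trifluoromethyl member by +2.3 kcal/mol; the difference was +2.9 kcal/mol and becomes +2.6 kcal/mol: a change of 0.3 kcal/mol.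

From 468 reactions of this class 824 pairs were formed and counted: the median sizes are 1.9 kcal/mol for the shift of a reaction energy and 0.3 kcal/mol for the change of a difference; in eight pairs out of ten the change stays at 0.5 kcal/mol or less; a lower member can be named at M06-2X/def2-TZVP in 567 pairs: at ωB97M-V/def2-TZVP the same member is lower in 527, the other in none, and the call is too close in 40; this pair was itself counted.

For a pair of the class that was not counted, the difference at ωB97M-V/def2-TZVP can be put equal to the one at M06-2X/def2-TZVP, a rule that is off by 0.5 kcal/mol or less eight times out of ten; the ranking is kept in 527 of 567 ranked pairs; for a single reaction energy the median shift is 1.9 kcal/mol, two times the difference's 0.3 kcal/mol or more; the accuracy of either level is not what these counts test.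

Held against that rule, this pair's difference changes by 0.3 kcal/mol, within the rule's 0.5 kcal/mol; at M06-2X/def2-TZVP as at ωB97M-V/def2-TZVP, the lower reaction energy belongs to the hydrogen member.

How often such an estimate holds was counted on some computed cases of the class; for further cases it may hold less often.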